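Which bonds have to be made and broken in `[BH3-:6][NH3+:9].c1cc([C:5](C2CC2)=[O:7])co1>>[BH2:6][NH2:9].c1cc([C@@H:5](C2CC2)[OH:7])co1`? H9-N9 and B6-H6 break, H9-O7 and H6-C5 form, and C5-O7 drops to a single bond.

As drawn, from left to right, this step is a transfer of two hydrogens from an amine borane to a carbonyl group.

What does the amine borane bring? In `[BH3-:6][NH3+:9]`, B6 and N9 are bonded to each other. B6 bears three hydrogens, H6 among them, and a formal negative charge. N9 bears three hydrogens, H9 among them, and a formal positive charge.

What stands at the carbonyl group of `[O:7]=[C:5](c1ccoc1)C1CC1`? C5 is double-bonded to O7 and carries two rings: a three-membered cyclopropyl ring and a five-membered furan ring, joined through a carbon that is not next to the ring oxygen.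

What is new in the products? In `[OH:7][C@@H:5](c1ccoc1)C1CC1`, C5 now bears the former H6 beside its two rings and is a stereocentre as drawn, and O7 bears the former H9 as a hydroxyl group. In `[BH2:6][NH2:9]`, B6 and N9 each bear two hydrogens and no formal charge.

Both barriers are electronic energies in the gas phase, counted from the separated molecules, on geometries from B3LYP-D3(BJ)/def2-SVP.

4.8 kcal/mol at B3LYP-D3(BJ)/def2-SVP, 10.2 kcal/mol at ωB97M-V/def2-TZVP: this step's barrier moves by +5.4 kcal/mol between the two.

Eight of ten of the 53 steps of its class computed alike show a move between +5.1 kcal/mol and +6.2 kcal/mol, with a median of +5.4 kcal/mol: this step lies inside that span.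

For a next step of this class computed alike, add the class's median to its barrier at B3LYP-D3(BJ)/def2-SVP and allow 0.8 kcal/mol either way for the barrier at ωB97M-V/def2-TZVP: of the steps counted, eight of ten or more bear that out.

If nothing is added, this step's barrier at B3LYP-D3(BJ)/def2-SVP is 5.4 kcal/mol off the one at ωB97M-V/def2-TZVP; once the median is added the distance is 0.0 kcal/mol (the sum: 10.2 kcal/mol): within the allowance.

This step is itself among the 53 steps counted.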